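The ring of `Cl[C@H:9]1[CH2:5][C:8](c2ccccc2)=[N:6]1` has four members: C9, C5, C8 and N6. C9 carries the chlorine and one hydrogen, C5 is a methylene group between C9 and C8, and C8 bears the phenyl group and is doubly bonded to N6. The step as drawn is `Cl[C@H:9]1[CH2:5][C:8](c2ccccc2)=[N:6]1>>Cl/[CH:9]=[N:6]/[C:8](c1ccccc1)=[CH2:5]`. C5-C9 breaks, so the ring opens. C5-C8 rises to a double bond, N6-C9 rises to a double bond, and C8-N6 drops to a single bond, while the chlorine stays on C9 and the phenyl group on C8. As drawn, from left to right, this step is a four-electron ring opening of a 1-azetine. How high is the barrier to this change, what is the reaction energy, and how far do these numbers differ from one level to the next? The saddle point and the minima on both sides were optimised at B3LYP-D3(BJ)/def2-SVP in the gas phase, and every other level here is a single point on those geometries. Unless something else is named, an energy here is an electronic energy at B3LYP-D3(BJ)/def2-SVP in the gas phase, and a barrier is counted from the reactant at its lowest located minimum. The ring opening has a 29.7 kcal/mol barrier in electronic energy above the reactant at its lowest located minimum at B3LYP-D3(BJ)/def2-SVP in the gas phase. For the overall change the calculation gives a -4.5 kcal/mol reaction energy in electronic energy between the separate, relaxed molecules of the two sides at B3LYP-D3(BJ)/def2-SVP in the gas phase.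

The first single point exchanges only the basis set. It yields a 31.1 kcal/mol barrier in electronic energy above the reactant at its lowest located minimum at B3LYP-D3(BJ)/6-31G(d)//B3LYP-D3(BJ)/def2-SVP in the gas phase. Beside this barrier stands a -1.4 kcal/mol reaction energy in electronic energy between the separate, relaxed molecules of the two sides at B3LYP-D3(BJ)/6-31G(d)//B3LYP-D3(BJ)/def2-SVP in the gas phase. In electronic energy in the gas phase, the change from B3LYP-D3(BJ)/def2-SVP to B3LYP-D3(BJ)/6-31G(d)//B3LYP-D3(BJ)/def2-SVP raises the barrier, counted from the reactant at its lowest located minimum, by 1.4 kcal/mol. The second single point keeps that basis set and takes another functional. Here the ring opening has a 34.4 kcal/mol barrier in electronic energy above the reactant at its lowest located minimum at M06-2X/6-31G(d)//B3LYP-D3(BJ)/def2-SVP in the gas phase, paired with a 1.2 kcal/mol reaction energy in electronic energy between the separate, relaxed molecules of the two sides at M06-2X/6-31G(d)//B3LYP-D3(BJ)/def2-SVP in the gas phase. In electronic energy in the gas phase, the change from B3LYP-D3(BJ)/def2-SVP to M06-2X/6-31G(d)//B3LYP-D3(BJ)/def2-SVP raises the barrier, counted from the reactant at its lowest located minimum, by 4.7 kcal/mol. Two levels remain, each with its own functional and its own basis set. One of them yields a 32.0 kcal/mol barrier in electronic energy above the reactant at its lowest located minimum at PBE0-D3(BJ)/def2-TZVP//B3LYP-D3(BJ)/def2-SVP in the gas phase, along with a 0.9 kcal/mol reaction energy in electronic energy between the separate, relaxed molecules of the two sides at PBE0-D3(BJ)/def2-TZVP//B3LYP-D3(BJ)/def2-SVP in the gas phase. In electronic energy in the gas phase, the change from B3LYP-D3(BJ)/def2-SVP to PBE0-D3(BJ)/def2-TZVP//B3LYP-D3(BJ)/def2-SVP raises the barrier, counted from the reactant at its lowest located minimum, by 2.3 kcal/mol. The other yields a 34.7 kcal/mol barrier in electronic energy above the reactant at its lowest located minimum at ωB97X-D/6-311+G(d,p)//B3LYP-D3(BJ)/def2-SVP in the gas phase, along with a 1.9 kcal/mol reaction energy in electronic energy between the separate, relaxed molecules of the two sides at ωB97X-D/6-311+G(d,p)//B3LYP-D3(BJ)/def2-SVP in the gas phase. In electronic energy in the gas phase, the change from B3LYP-D3(BJ)/def2-SVP to ωB97X-D/6-311+G(d,p)//B3LYP-D3(BJ)/def2-SVP raises the barrier, counted from the reactant at its lowest located minimum, by 5.0 kcal/mol.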